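`[H]/[N:9]=[CH:6]/OC(N)=O`

Note to self on a pair of hydrogen shifts. The single change: the group on C6 is carbamoyloxy in one member and 3-methylureido in the other. In the carbamoyloxy member, `[H]/[N:9]=[CH:6]/OC(N)=O`, C6 is tied to its carbonyl unit through an oxygen atom. In the 3-methylureido member, `[H]/[N:9]=[CH:6]/NC(=O)NC`, the link is a nitrogen atom that carries a hydrogen, and the nitrogen at the outer end of the group bears a methyl group. The varied group sits directly on an atom that gives up a bond, and one atom away from N9.

The step itself reads straight off the drawings. H6 starts on C6 and ends on N9. C6-H6 breaks and N9-H6 forms, which leaves C6 with a formal negative charge and N9 with a formal positive charge and two hydrogens, as in `NC(=O)O[C-:6]=[NH2+:9]` and `CNC(=O)N[C-:6]=[NH2+:9]`. For the 3-methylureido member the reacting atoms C6, N9 and H6 form a ring of three atoms at the transition state.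

Questions to keep in mind. How high is a barrier for a hydrogen hopping between two directly bonded atoms? What does swapping the atom attached to C6 do to it? Does the swap show up in how far the two bonds have come at the top, or in where the step ends?

Convention for the energies: barriers are counted from the minimum at the reactant end of the path; unless something else is named they are given in electronic energy, in the gas phase, at ωB97M-V/def2-TZVP//B3LYP-D3(BJ)/def2-SVP. Now the effect of the swap: going from the 3-methylureido member to the carbamoyloxy member raises the barrier in electronic energy above the minimum at the reactant end of the path at ωB97M-V/def2-TZVP//B3LYP-D3(BJ)/def2-SVP in the gas phase by 4.5 kcal/mol, from 80.2 kcal/mol to 84.7 kcal/mol.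

Next, the transition states. For anything about bond change, the bond orders are of Wiberg's kind, in the IAO basis, at B3LYP-D3(BJ)/def2-SVP. The group stands on C6. The bond to ask about at that atom is C6-H6, and then N9-H6 at the neighbouring atom. On these measures, the two members are about the same in the mean share of their change in bond order that the two forming and breaking bonds have made, the share of its change in bond order that N9-H6 has made, the share of its change in bond order that C6-H6 has made and the synchronicity, all at the transition state. As for the position along the path, the transition state is central in both members.

Where does the step end? Computed for the two products, the reaction energy in electronic energy between the minima at the two ends of the path at ωB97M-V/def2-TZVP//B3LYP-D3(BJ)/def2-SVP in the gas phase for the 3-methylureido member, 29.8 kcal/mol, is higher than that for the carbamoyloxy member, 25.0 kcal/mol.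

One more check, at the geometry's own level. The carbamoyloxy member has a barrier of 87.0 kcal/mol in electronic energy above the minimum at the reactant end of the path at B3LYP-D3(BJ)/def2-SVP in the gas phase for the carbamoyloxy member. The 3-methylureido member has a barrier of 82.5 kcal/mol in electronic energy above the minimum at the reactant end of the path at B3LYP-D3(BJ)/def2-SVP in the gas phase for the 3-methylureido member.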